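What exactly changes, atom by atom, when this ketene and this alkyne combine?

Start with the groups in `CC(C)[C:6](=[O:9])[CH:10]=[C:1]=[O:2].C[C:5]#[CH:3]>>CC(C)[c:6]1[o:9][cH:3][c:5](C)[c:1](=[O:2])[cH:10]1`: an isopropyl group sits on C6, the ketone carbon that carries O9, and a methyl group sits on C5 of the alkyne.

The step drawn here, read from left to right, is a [4+2] cycloaddition of an alpha-oxoketene with an alkyne to a 4H-pyran-4-one.

On the left stands the alpha-oxoketene `CC(C)[C:6](=[O:9])[CH:10]=[C:1]=[O:2]`. Its chain runs from C6 to C10, which bears one hydrogen, and on to the ketene carbon C1, which is double-bonded to both C10 and O2. Beside it stands the alkyne `[CH:3]#[C:5]C`, in which a triple bond joins C5 to the terminal C3, which bears one hydrogen. On the right stands `C[c:5]1[cH:3][o:9][c:6](C(C)C)[cH:10][c:1]1=[O:2]`, a single molecule with a six-membered ring that contains one oxygen, O9.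

Two bonds are new on the product side. O9-C3 forms between the ketone oxygen and the terminal alkyne carbon, and C1-C5 forms between the ketene carbon and the methyl-bearing alkyne carbon. No link between two atoms is gone outright; what is lost is multiple-bond character. O9-C6 drops to a single bond, and C10-C1 drops to a single bond. C6-C10 rises to a double bond, and the triple bond C3-C5 is drawn as a double bond in the product.

The energies are electronic, in the gas phase; each reaction energy is taken between the separate, relaxed molecules of the two sides; both levels are run on one set of geometries, from B3LYP-D3(BJ)/def2-SVP.

This step's reaction energy reads -57.5 kcal/mol at B3LYP/def2-SVP and -63.0 kcal/mol at B3LYP-D3(BJ)/def2-SVP; that is a shift of -5.5 kcal/mol.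

Over 277 counted steps of this class, the shift has its median at -6.0 kcal/mol; -7.2 kcal/mol to -4.8 kcal/mol holds eight of ten; this step is among those counted and lies inside that span.

As to a further step of the class, the estimate of the reaction energy at B3LYP-D3(BJ)/def2-SVP is the value at B3LYP/def2-SVP less 6.0 kcal/mol, with a margin of 1.2 kcal/mol, that span's farthest reach from its median; the margin is on the shift between the two levels alone, not on how accurate either level is.

This step by the rule: -57.5 kcal/mol less 6.0 kcal/mol comes to -63.5 kcal/mol; the value computed at B3LYP-D3(BJ)/def2-SVP is -63.0 kcal/mol, 0.5 kcal/mol away, inside the margin.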